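Which bonds have to be made and broken in `COC/[N:5]=[C:7](\C)[N-:9][N+:8]#[C:4]C>>COC[n:5]1[c:4](C)[n:8][n:9][c:7]1C`? One bond forms, C4-N5, and none breaks. Read with localised bonds in the ring, C7-N5 drops to a single bond, N9-C7 rises to a double bond, and C4-N8 goes from triple to double. The product as drawn holds a five-membered ring. The step drawn here, read from left to right, is a ring closure of an N-imidoyl nitrile imine to a 4H-1,2,4-triazole.

How high is the saddle point on the way to the new bond? Throughout, energies are given in electronic energy at ωB97M-V/def2-TZVP//B3LYP-D3(BJ)/def2-SVP in the gas phase, unless something else is named, and a barrier is counted from the reactant at its lowest located minimum. For the closing of C4-N5, the calculation gives a barrier of 3.7 kcal/mol in electronic energy above the reactant at its lowest located minimum at ωB97M-V/def2-TZVP//B3LYP-D3(BJ)/def2-SVP in the gas phase.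

What becomes of that number when the kind of energy is changed? Zero-point energy is the energy of vibration that a molecule keeps even at absolute zero. Adding this term leaves a barrier of 3.6 kcal/mol in electronic energy with zero-point energy above the reactant at its lowest located minimum at ωB97M-V/def2-TZVP//B3LYP-D3(BJ)/def2-SVP in the gas phase. The thermal terms of the enthalpy bring a barrier of 3.0 kcal/mol in enthalpy above the reactant at its lowest located minimum at ωB97M-V/def2-TZVP//B3LYP-D3(BJ)/def2-SVP in the gas phase. One step on, the saddle point stands at a barrier of 4.8 kcal/mol in free energy (harmonic, 1 atm) above the reactant at its lowest located minimum at ωB97M-V/def2-TZVP//B3LYP-D3(BJ)/def2-SVP in the gas phase.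

And the low modes and the standard state? With the low modes treated separately, the computed value is a barrier of 4.3 kcal/mol in free energy (low modes after Grimme, 1 atm) above the reactant at its lowest located minimum at ωB97M-V/def2-TZVP//B3LYP-D3(BJ)/def2-SVP in the gas phase. Moving the harmonic value to the other standard state gives a barrier of 4.8 kcal/mol in free energy (harmonic, 1 M) above the reactant at its lowest located minimum at ωB97M-V/def2-TZVP//B3LYP-D3(BJ)/def2-SVP in the gas phase. The same move with the low modes treated separately gives a barrier of 4.3 kcal/mol in free energy (low modes after Grimme, 1 M) above the reactant at its lowest located minimum at ωB97M-V/def2-TZVP//B3LYP-D3(BJ)/def2-SVP in the gas phase.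

What happens when the geometries stay and the level of theory is exchanged? Side by side, the barrier in electronic energy above the reactant at its lowest located minimum in the gas phase, always with the saddle point and the minima on both sides as optimised at B3LYP-D3(BJ)/def2-SVP, comes to 4.7 kcal/mol at B3LYP-D3(BJ)/def2-SVP, 5.1 kcal/mol at B3LYP/6-31G(d), 4.5 kcal/mol at ωB97X-D/6-311+G(d,p), 4.9 kcal/mol at ωB97X-D/def2-SVP and 3.7 kcal/mol at ωB97M-V/def2-TZVP. Each can be set against the level that produced the geometries. Taking one of them, in electronic energy in the gas phase, the change from B3LYP-D3(BJ)/def2-SVP to B3LYP/6-31G(d)//B3LYP-D3(BJ)/def2-SVP moves the barrier, counted from the reactant at its lowest located minimum, by 0.4 kcal/mol, which counts as about the same. Two further comparisons remain. For the first, in electronic energy in the gas phase, the change from B3LYP-D3(BJ)/def2-SVP to ωB97X-D/6-311+G(d,p)//B3LYP-D3(BJ)/def2-SVP moves the barrier, counted from the reactant at its lowest located minimum, by 0.2 kcal/mol, which counts as about the same. For the second, in electronic energy in the gas phase, the change from B3LYP-D3(BJ)/def2-SVP to ωB97X-D/def2-SVP//B3LYP-D3(BJ)/def2-SVP moves the barrier, counted from the reactant at its lowest located minimum, by 0.2 kcal/mol, which counts as about the same.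

Where does the step lead, once the ring has closed? The step has a -63.4 kcal/mol reaction energy in electronic energy between the minima at the two ends of the path at ωB97M-V/def2-TZVP//B3LYP-D3(BJ)/def2-SVP in the gas phase. It also has a -57.1 kcal/mol reaction energy in electronic energy between the minima at the two ends of the path at B3LYP-D3(BJ)/def2-SVP in the gas phase.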